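What could the forecaster see, and what not? It had the drawn reactant `C/C=[C:8](\C)[C:3](=[O:9])[NH:7]O`, the two products `[O+:9]#[C-:3]` and `C/C=[C:8](\C)[NH:7]O`, and the list of bonds that change. It saw no number of the calculation.

What do the drawings demand? C3 sits between C8 and N7 in the reactant. In the products it is bonded to neither, and C8 is bonded to N7. So N7-C8 forms, C3-C8 breaks and N7-C3 breaks, and the three reacting atoms make a ring of three at the saddle point.

How high did the forecaster expect the barrier to be? The forecaster reasoned that the hydroxyl group does not depart from nitrogen, so that no leaving group could assist the shift. It thought the alkenyl carbon a fairly good migrating group, whose pi system could bridge the two atoms. The forecaster argued that two strong bonds would be disrupted while only one new bond would form. The barrier was therefore expected to stand above that of ordinary rearrangements.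

Where did the forecaster expect the saddle point to lie? The forecaster judged the products to be less stable than the conjugated amide, so the transition state should look like the products. The forecaster concluded that the transition state would be late.

What does the geometry at the saddle point look like? The calculation gives 1.78 Å for N7-C8 and 1.82 Å for C3-C8 and 1.50 Å for N7-C3 at the transition state.

How far has each bond changed there? A word on the measure: bond orders are Wiberg bond orders in the IAO basis and charges are IAO charges, at B3LYP-D3(BJ)/def2-SVP on the data set's geometries. The calculation gives a bond order of 0.54 for N7-C8 at the transition state and a bond order of 0.52 for C3-C8. On the bond that forms and the carbon-carbon bond that breaks: at the transition state, N7-C8 and C3-C8 are about equally far along. In shares of the change, N7-C8 has made 50% of its change in bond order at the transition state, and C3-C8 has made 45% of its change in bond order. For the third bond, N7-C3 has made 23% of its change in bond order. Over the ring, on average the three forming and breaking bonds stand at 39% of their change in bond order. The carbon-oxygen bond has a bond order of 1.76 for C3-O9.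

What do the energies say? The convention comes before them: unless something else is named, an energy here is an electronic energy at B3LYP-D3/TZVP in the gas phase, and a barrier is counted from the reactant as the data set optimised it on its own. Bond orders and charges are ours, at B3LYP-D3(BJ)/def2-SVP on the geometries of the RGD1 data set; the energies are that set's own, at B3LYP-D3/TZVP; the set assigned the saddle point to this reaction with a trained classifier, and it reports no path followed from it at a DFT level. The calculation gives a barrier of 89.4 kcal/mol in electronic energy at B3LYP-D3/TZVP in the gas phase (above the reactant as the data set optimised it on its own). For the two sides it gives a reaction energy in electronic energy at B3LYP-D3/TZVP in the gas phase (between the molecules of the two sides, each as the data set optimised it on its own) that comes to 21.4 kcal/mol. The way back has a 68.0 kcal/mol reverse barrier in electronic energy at B3LYP-D3/TZVP in the gas phase (above the separate products, each as the data set optimised it on its own).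

What became of the forecast, item by item? On the barrier: the blind forecast of 63.0 kcal/mol for the barrier in electronic energy at B3LYP-D3/TZVP in the gas phase (above the reactant as the data set optimised it on its own) was 26.4 kcal/mol too low. On the forming bond: the blind forecast of 1.80 Å for N7-C8 at the transition state was 0.02 Å too long, which counts as a hit. On the breaking carbon-carbon bond: the forecast of 2.00 Å for C3-C8 was 0.18 Å too long. On the position of the saddle point: the blind forecast that the transition state would be late does not hold: the transition state is early.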